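`COC(OC)[C:7](=[O:9])[SiH3:1]`

Three neighbours surround the carbonyl carbon C7 in the reaction as drawn, `COC(OC)[C:7](=[O:9])[SiH3:1]>>COC(OC)[C:7][O:9][SiH3:1]`. As drawn, from left to right, this step is a 1,2-shift of silicon from carbon to oxygen in an acylsilane. The reactant is a neutral, open-chain molecule. C7 carries a double bond to O9, a single bond to the silicon atom Si1, and a single bond to an unlabelled carbon. That unlabelled carbon is the centre of a dimethoxymethyl group: it holds two methoxy groups and one hydrogen, and it stands directly next to the reacting carbon. Si1 carries three hydrogens beside its bond to C7. O9 has C7 as its sole neighbour in the reactant, and Si1 and O9 are both attached to C7 and share no bond there. Three bonds change among these labelled atoms, all in the same step. Si1-C7 breaks. Si1-O9 forms. C7-O9 drops to a single bond. The three hydrogens on Si1 stay on that atom, and the dimethoxymethyl group stays intact on C7: none of its bonds is among those that change. The product, `COC([C:7][O:9][SiH3:1])OC`, has the same atoms as the reactant and is likewise neutral and open-chain. What is new in it is the silicon-oxygen bond: O9 now bears Si1 and C7, each through a single bond, and Si1 bears O9 and its three hydrogens. C7 now bears two neighbours, O9 and the dimethoxymethyl carbon, and is a carbene carbon as drawn. Counted from the reactant at its lowest located minimum: electronic energies, gas phase, geometries from B3LYP-D3(BJ)/def2-SVP throughout. This step's barrier is 34.0 kcal/mol at M06-2X/def2-TZVP and 34.1 kcal/mol at ωB97M-V/def2-TZVP: it moves by +0.1 kcal/mol. The class's own record, 77 steps computed alike: a median move of -0.2 kcal/mol, eight of ten from -0.4 kcal/mol to 0.0 kcal/mol: this step lies over the upper end of that span. The class's median move, -0.2 kcal/mol, is small: what counts on a next step of this class computed alike is the allowance: the barrier at M06-2X/def2-TZVP with the median added came within 0.2 kcal/mol of the barrier at ωB97M-V/def2-TZVP in eight of ten or more of these steps. For this step the sum did not come within the allowance: 33.8 kcal/mol, 0.3 kcal/mol from its barrier at ωB97M-V/def2-TZVP; without the median added the miss is 0.1 kcal/mol; this step is one of the 77 steps counted.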